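The bonds to be made and broken are read from the drawn step `CC(=O)O[C:8]1=[CH:9][CH:5]=[CH:7][C:4](C)(C)[S:3]1>>CC(=O)O[C:8](/[CH:9]=[CH:5]\[CH:7]=[C:4](C)C)=[S:3]`. Only S3-C4 breaks, a ring bond between sulfur and the saturated carbon C4, which carries two methyl groups. The other changes shift the bonding along the chain of atoms: S3-C8 rises to a double bond, C4-C7 rises to a double bond and C5-C9 rises to a double bond, while C7-C5 drops to a single bond and C9-C8 drops to a single bond. The six-membered ring of the reactant, made up of S3, C4, C7, C5, C9 and C8, opens, and the acetoxy group stays attached through its oxygen to C8. The step drawn here, read from left to right, is a six-electron ring opening of a 2H-thiopyran, in which the bond from sulfur to the saturated ring carbon breaks, to an open-chain thiocarbonyl compound with a cis middle double bond.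

How high does the saddle point between these two structures lie? From which starting point is that height counted? How far does the number move with the level of theory, and how far with the surrounding medium? Energies are given in electronic energy at ωB97M-V/def2-TZVP//B3LYP-D3(BJ)/def2-SVP in the gas phase, unless something else is named, and a barrier is counted from the reactant at its lowest located minimum. For this step, the calculation arrives at a barrier in electronic energy above the reactant at its lowest located minimum at ωB97M-V/def2-TZVP//B3LYP-D3(BJ)/def2-SVP in the gas phase that comes to 30.2 kcal/mol.

The count can also begin elsewhere, because the path itself ends on a minimum at its reactant side, a starting point of its own. Counted from there, the step has a barrier in electronic energy above the minimum at the reactant end of the path at ωB97M-V/def2-TZVP//B3LYP-D3(BJ)/def2-SVP in the gas phase that comes to 27.8 kcal/mol.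

The next variable is the level of theory, applied to the same geometries. The barrier in electronic energy above the reactant at its lowest located minimum in the gas phase, always with the saddle point and the minima on both sides as optimised at B3LYP-D3(BJ)/def2-SVP, comes to 22.2 kcal/mol at B3LYP-D3(BJ)/def2-SVP, 21.5 kcal/mol at B3LYP-D3(BJ)/6-31G(d), 27.4 kcal/mol at ωB97X-D/6-311+G(d,p) and 30.2 kcal/mol at ωB97M-V/def2-TZVP. Among the shifts, set against B3LYP-D3(BJ)/def2-SVP, B3LYP-D3(BJ)/6-31G(d)//B3LYP-D3(BJ)/def2-SVP moves the barrier, counted from the reactant at its lowest located minimum, by 0.7 kcal/mol, which counts as about the same, both in electronic energy in the gas phase. In the same comparison, set against B3LYP-D3(BJ)/def2-SVP, ωB97X-D/6-311+G(d,p)//B3LYP-D3(BJ)/def2-SVP raises the barrier, counted from the reactant at its lowest located minimum, by 5.2 kcal/mol, both in electronic energy in the gas phase.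

The medium comes last: does a continuum around the molecule move the saddle point? Going from the gas phase to a conductor-like polarizable continuum model of acetonitrile at B3LYP-D3(BJ)/def2-SVP, in electronic energy, lowers the barrier, counted from the reactant at its lowest located minimum, by 1.2 kcal/mol. With the second model of that solvent, going from the gas phase to the SMD (solvation model based on density) continuum model of acetonitrile at B3LYP-D3(BJ)/def2-SVP, in electronic energy, lowers the barrier, counted from the reactant at its lowest located minimum, by 1.2 kcal/mol. Turning to the other solvent, going from the gas phase to a conductor-like polarizable continuum model of toluene at B3LYP-D3(BJ)/def2-SVP, in electronic energy, moves the barrier, counted from the reactant at its lowest located minimum, by 0.6 kcal/mol, which counts as about the same. With its second model, going from the gas phase to the SMD (solvation model based on density) continuum model of toluene at B3LYP-D3(BJ)/def2-SVP, in electronic energy, moves the barrier, counted from the reactant at its lowest located minimum, by 0.7 kcal/mol, which counts as about the same.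

Where does the step lead? The step shows a reaction energy in electronic energy between the minima at the two ends of the path at ωB97M-V/def2-TZVP//B3LYP-D3(BJ)/def2-SVP in the gas phase that comes to 17.0 kcal/mol. The same step shows a reaction energy in electronic energy between the minima at the two ends of the path at B3LYP-D3(BJ)/def2-SVP in the gas phase that comes to 12.4 kcal/mol.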